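`CC(C)(C)[N+:6]([B-:1](Cl)(Cl)[CH2:4][CH:5]=[CH2:3])=[CH2:7]>>CC(C)(C)[N:6]([B:1](Cl)Cl)[CH2:7][CH2:3][CH:5]=[CH2:4]`

`C[N+:6]([B-:1](Cl)(Cl)[CH2:4][CH:5]=[CH2:3])=[CH2:7]>>C[N:6]([B:1](Cl)Cl)[CH2:7][CH2:3][CH:5]=[CH2:4]`

As drawn, from left to right, either reaction is a transfer of the allyl group from boron to the imine carbon within the adduct of an allylborane with an imine, over a ring of six, giving an aminoborane.

The single change between the two structures is the group on N6: tert-butyl in the tert-butyl member, methyl in the methyl member. The rest of the drawing is the same in both. Each reactant has a four-coordinate boron, B1, with a formal negative charge, bearing two chlorine atoms, the allyl group and N6. N6 has a formal positive charge and a double bond to C7, a methylene carbon. The allyl group is attached to boron through C4, and its double bond joins C5 to the terminal carbon C3. In both members, the new bond C3-C7 forms and C4-B1 breaks. In the same step, C3-C5 drops to a single bond, C5-C4 rises to a double bond, and N6-C7 drops to a single bond. The varied group sits on N6, an atom that keeps its three neighbours from reactant to product. N6 is bonded directly to C7, where the new bond forms, and to B1, where the old one breaks. Each product is a neutral aminoborane: N6 carries the varied group, a dichloroboryl group through B1, and a four-carbon chain running C7, C3, C5, C4, which ends in the C5-C4 double bond.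

Two barriers that lie 1.0 kcal/mol or less apart count as too close to call; both levels use one set of geometries, optimised at B3LYP-D3(BJ)/def2-SVP; the numbers compared are electronic energies in the gas phase; the zero of both barriers is the reactant at its lowest located minimum. Each member's transition state is a boat; the chair paths are not compared here.

The tert-butyl member's barrier stands at 16.1 kcal/mol and the methyl member's at 13.1 kcal/mol at B3LYP-D3(BJ)/def2-SVP: the methyl member has the lower barrier, by 3.0 kcal/mol.

The tert-butyl member comes to a barrier of 18.0 kcal/mol at B3LYP-D3(BJ)/def2-TZVP, the methyl member to one of 14.6 kcal/mol; the gap is 3.4 kcal/mol, and the lower barrier is the methyl member's.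

From B3LYP-D3(BJ)/def2-SVP to B3LYP-D3(BJ)/def2-TZVP the tert-butyl member's barrier moves by +1.9 kcal/mol and the methyl member's by +1.5 kcal/mol; the gap, the methyl member's barrier less the tert-butyl member's, goes from -3.0 kcal/mol to -3.4 kcal/mol: a move of 0.4 kcal/mol.

Over 101 counted pairs, made of 97 reactions of this class, by size, the median move is 1.5 kcal/mol for a barrier and 0.3 kcal/mol for a gap, and eight gaps of ten move by 0.5 kcal/mol or less; 71 of the pairs have a gap that is called at B3LYP-D3(BJ)/def2-SVP: at B3LYP-D3(BJ)/def2-TZVP the order is kept in 66 of these, turned round in none and too close to call in 5; the count takes in this pair too.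

Turning to a further pair of the class, the gap at B3LYP-D3(BJ)/def2-TZVP is estimated as the gap at B3LYP-D3(BJ)/def2-SVP, plus or minus 0.5 kcal/mol in eight cases of ten; a single barrier is another matter: its median move, 1.5 kcal/mol, is at least twice the gap's, 0.3 kcal/mol; these numbers leave aside how near either level comes to the truth.

With 0.4 kcal/mol, the move of this pair's gap lies within the allowance of 0.5 kcal/mol; the order of the two holds, with the methyl member the lower at B3LYP-D3(BJ)/def2-SVP as at B3LYP-D3(BJ)/def2-TZVP.

How often such an estimate holds was counted on some computed cases of the class; for further cases it may hold less often.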